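The question is which bonds change in `C[C:1](=[CH2:9])[N-:4][N+:5]#[C:2]c1cccnc1>>C[C:1]1=[N:4][N:5]=[C:2](c2cccnc2)[CH2:9]1`, how far they have come at the transition state and how high the barrier is.

C2-C9 has to form, and no bond is drawn as breaking. C1-C9 drops to a single bond and N4-C1 rises to a double bond. C2-N5 is drawn triple in the reactant and double in the product. As drawn, from left to right, this step is a 1,5-electrocyclisation of an N-vinyl nitrile imine.

The reactant carries a formal negative charge on N4 and a formal positive charge on N5. C1 bears the methyl group, C2 bears the pyridine ring, and C9 is a methylene end. The drawn product is a five-membered ring.

Three matters remain open. How far has C2-C9 come at the saddle point? Does charge gather on either end of that bond on the way there? How high is the climb, and where does the step end?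

Below, by bond order is meant the Wiberg bond order in the IAO basis, by charge the IAO charge, at B3LYP-D3(BJ)/def2-SVP. The optimised saddle point has C2-C9 measuring 2.41 Å at the transition state, and the path ends with C2-C9 measuring 1.51 Å at the product end of the path. The same structure shows a C2-C9 bond order of 0.32 at the transition state, and C2-C9 has covered 27% of the way to its product bond order. The other drawn changes stand at a C1-C9 bond order of 1.54, an N4-C1 bond order of 1.30 and a C2-N5 bond order of 1.97. For the bond between the two nitrogens, drawn single on both sides, the saddle point has an N4-N5 bond order of 1.37. This is an early transition state.

Now the charge question. The calculation places a charge of 0.04 e on C2 at the reactant end of the path and a charge of 0.04 e on C2 at the transition state. For the other end of the new bond it places a charge of -0.38 e on C9 at the reactant end of the path and a charge of -0.38 e on C9 at the transition state.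

What remains is the energy, and the path runs in one stage. Here, barriers are counted from the minimum at the reactant end of the path; unless something else is named they are given in electronic energy with zero-point energy, in the gas phase, at ωB97M-V/def2-TZVP//B3LYP-D3(BJ)/def2-SVP. The climb to the saddle point comes out as a barrier above the minimum at the reactant end of the path, in electronic energy with zero-point energy at ωB97M-V/def2-TZVP//B3LYP-D3(BJ)/def2-SVP in the gas phase that comes to 12.4 kcal/mol. The step closes with a reaction energy between the minima at the two ends of the path, in electronic energy with zero-point energy at ωB97M-V/def2-TZVP//B3LYP-D3(BJ)/def2-SVP in the gas phase that comes to -50.3 kcal/mol.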